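`CCC[C:7]([C-:4](C(F)(F)F)[N+:2](C)=[CH2:6])=[O:8]`

What happens to the barrier of a ring closure when the propyl group on C7 gives way to a cyanomethyl group?

Let us put the propyl member on the board: `CCC[C:7]([C-:4](C(F)(F)F)[N+:2](C)=[CH2:6])=[O:8]>>CCC[C:7]1=[C:4](C(F)(F)F)[N:2](C)[CH2:6][O:8]1`. The cyanomethyl member starts from `[CH2:6]=[N+:2](C)[C-:4]([C:7](=[O:8])CC#N)C(F)(F)F`, and everything else in the drawing stays as it was. We read the drawing from left to right. O8 of the carbonyl group bonds to the methylene end, C6, and C6-O8 forms. The ring that closes runs through N2, C4 and C7 as well. In the same step N2-C6 drops to a single bond, C7-O8 drops to a single bond, and C4-C7 rises to a double bond.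

Where does our change sit? The group hangs on C7, and C7 keeps the same three neighbours from left to right. One of those neighbours is O8, the atom that gains the new bond. The change therefore sits next to a reacting atom.

Three questions stand open for us. Does a group in that position shift the barrier at all? Does it alter the new bond at the transition state? Does it touch the energy at the end of the step?

Let us settle the terms for our energies: energies are given in electronic energy at ωB97M-V/def2-TZVP//B3LYP-D3(BJ)/def2-SVP in the gas phase and a barrier is counted from the reactant at its lowest located minimum, unless something else is named. For this pair of structures, going from the propyl member to the cyanomethyl member raises the barrier in electronic energy above the reactant at its lowest located minimum at ωB97M-V/def2-TZVP//B3LYP-D3(BJ)/def2-SVP in the gas phase by 1.9 kcal/mol, from 1.3 kcal/mol to 3.2 kcal/mol.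

Now we set the two transition states side by side, and we need one convention for that: charges are IAO charges and bond orders are Wiberg bond orders in the IAO basis, at B3LYP-D3(BJ)/def2-SVP. In the calculation, the transition state is early in both members. The bond to look at is C6-O8, which ends on the neighbour of C7. At that new bond, C6-O8 at the transition state of the cyanomethyl member, 2.01 Å, is shorter than that bond at the transition state of the propyl member, 2.07 Å. How do the two atoms of that bond compare in charge? The two members are about the same in the charge on C6 and the charge on O8, all at the transition state.

We move along the path to the products, `CCCC1=C(C(F)(F)F)N(C)CO1` and `CN1COC(CC#N)=C1C(F)(F)F`, each with its five-membered ring. Where does each step end? The reaction energy in electronic energy between the reactant and the product, each at its lowest located minimum at ωB97M-V/def2-TZVP//B3LYP-D3(BJ)/def2-SVP in the gas phase for the cyanomethyl member, -13.6 kcal/mol, is higher than that for the propyl member, -17.5 kcal/mol.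

Finally, we return to the barriers with a second pair of values: the barrier in electronic energy above the reactant at its lowest located minimum at B3LYP-D3(BJ)/def2-SVP in the gas phase for the propyl member, 3.5 kcal/mol, is lower than that for the cyanomethyl member, 5.9 kcal/mol.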